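`[H]/N=C(/O[CH2:5]C)[C:6]#[N:4]>>C[C@H:5]1OC([NH-])=[C+:6][NH:4]1`

As drawn, the reactant is an open chain: an imidate carbon bears an imine nitrogen, a cyano group and an ethoxy group. The product is a five-membered ring that holds the ether oxygen and a ring nitrogen. Two bonds form, N4-H5 and C5-N4, and one bond breaks, C5-H5.

Atom by atom, the IAO charge, at B3LYP-D3(BJ)/def2-SVP, in e at the reactant end of the path, then at the transition state, then at the product end: C6 0.06, -0.08, -0.22; N4 -0.19, -0.27, -0.19; H5 0.13, 0.32, 0.28; C5 -0.04, -0.01, 0.18.

C6 is the carbon of the cyano group, joined to the imidate carbon on one side and to N4 on the other; in the calculation the largest shift toward negative charge among the named atoms on the way to the transition state is C6's: 0.14 e. C6 is no end of C5-H5 or of C5-N4, and it sits next to N4, one end of C5-N4.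

H5 is a hydrogen of the methylene group next to the ether oxygen in the reactant, and it stands on the ring nitrogen in the product; the largest shift toward positive charge among the named atoms on the way to the transition state is H5's: 0.19 e.

By the transition state about half of the shift in charge on the named atoms has taken place.

Again reactant end, transition state, product end of the path: the Wiberg orders (IAO basis, at B3LYP-D3(BJ)/def2-SVP) of the bonds that change: N4-H5 0.00, 0.82, 0.88; C5-N4 0.01, 0.41, 0.92; C5-H5 0.94, 0.05, 0.00; C6-N4 2.85, 2.12, 1.66. As drawn, the imine C=N also drops to a single bond, and the bond from the imidate carbon to C6 rises to a double bond.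

C5 is the methylene carbon of the ethoxy group, bonded to the methyl group and to the ether oxygen, and N4 is the nitrogen of the cyano group; among the bonds that form or break the one furthest along at the transition state is C5-H5, which breaks, at 95% of its change in bond order; the one least far along is C5-N4, which forms, at 45%.

Over the bonds that form or break (N4-H5, C5-N4 and C5-H5), and not over those that only change their order, the synchronicity at the transition state comes to 0.79; at 1 all of them would have gone through the same share of their change in bond order.

For the passage of H5 from the methylene carbon to the cyano nitrogen with closure of the ring, the computed path has an 84.0 kcal/mol barrier in electronic energy above the minimum at the reactant end of the path at ωB97M-V/def2-TZVP//B3LYP-D3(BJ)/def2-SVP in the gas phase.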